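In `C=C/[CH:9]=[CH:1]\[CH:3]=[CH:2]/[C:7](C)=[O:5]` the carbonyl carbon C7 carries a methyl group and the oxygen O5, and it is joined through C2, C3 and C1 to C9, which bears a vinyl group. The atoms O5, C7, C2, C3, C1 and C9 make up an unbroken chain of alternating double and single bonds, with O5 at one end and C9 at the other. In the product `C=C[C@H:9]1[CH:1]=[CH:3][CH:2]=[C:7](C)[O:5]1` these two ends are joined, so a six-membered ring containing one oxygen atom has closed. The drawn structures show what this takes. C9-O5 forms. C7-O5 drops to a single bond, and so do C9-C1 and C3-C2. C1-C3 rises to a double bond, and so does C2-C7. The vinyl group on C9 and the methyl group on C7 keep their bonds as drawn, and C9 becomes a stereocentre with four different neighbours. All of this happens in the same step, through one saddle point between the open chain and the ring.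

How high does that saddle point lie, and how does the ring compare in energy with the open chain? For the energies a convention is needed: the level is B3LYP-D3(BJ)/def2-SVP in the gas phase and the energies are given in electronic energy, unless something else is named; a barrier is counted from the reactant at its lowest located minimum. With the structures optimised in this way, the ring closure has a barrier of 24.5 kcal/mol in electronic energy above the reactant at its lowest located minimum at B3LYP-D3(BJ)/def2-SVP in the gas phase. The same calculation yields a reaction energy in electronic energy between the separate, relaxed molecules of the two sides at B3LYP-D3(BJ)/def2-SVP in the gas phase that comes to 5.3 kcal/mol.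

How does the barrier read when other levels are applied as single points to these optimised structures? The levels with the geometry's own functional come in turn, followed by those of the second functional. With the dispersion term left out, going from B3LYP-D3(BJ)/def2-SVP to B3LYP/6-31G(d)//B3LYP-D3(BJ)/def2-SVP, in electronic energy in the gas phase, raises the barrier, counted from the reactant at its lowest located minimum, by 2.1 kcal/mol. With the term kept, going from B3LYP-D3(BJ)/def2-SVP to B3LYP-D3(BJ)/6-31G(d)//B3LYP-D3(BJ)/def2-SVP, in electronic energy in the gas phase, moves the barrier, counted from the reactant at its lowest located minimum, by 0.3 kcal/mol, which counts as about the same. For the triple-zeta basis set, going from B3LYP-D3(BJ)/def2-SVP to B3LYP-D3(BJ)/def2-TZVP//B3LYP-D3(BJ)/def2-SVP, in electronic energy in the gas phase, moves the barrier, counted from the reactant at its lowest located minimum, by 0.0 kcal/mol, which counts as about the same. Turning to the second functional, going from B3LYP-D3(BJ)/def2-SVP to ωB97X-D/def2-SVP//B3LYP-D3(BJ)/def2-SVP, in electronic energy in the gas phase, moves the barrier, counted from the reactant at its lowest located minimum, by 0.9 kcal/mol, which counts as about the same. Likewise, going from B3LYP-D3(BJ)/def2-SVP to ωB97X-D/6-311+G(d,p)//B3LYP-D3(BJ)/def2-SVP, in electronic energy in the gas phase, moves the barrier, counted from the reactant at its lowest located minimum, by 0.9 kcal/mol, which counts as about the same. Set side by side, the barrier in electronic energy above the reactant at its lowest located minimum in the gas phase, always with the saddle point and the minima on both sides as optimised at B3LYP-D3(BJ)/def2-SVP, comes to 24.5 kcal/mol at B3LYP-D3(BJ)/def2-SVP, 26.7 kcal/mol at B3LYP/6-31G(d), 24.2 kcal/mol at B3LYP-D3(BJ)/6-31G(d), 24.5 kcal/mol at B3LYP-D3(BJ)/def2-TZVP, 25.4 kcal/mol at ωB97X-D/6-311+G(d,p) and 25.4 kcal/mol at ωB97X-D/def2-SVP.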